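Which bonds must be made and which must change in the step `CC(=O)[N-:2]/[N+:3](C)=[N:1]/C.C=CC[CH:9]=[CH2:7]>>C=CC[C@@H:9]1[N:2](C(C)=O)[N:3](C)[N:1](C)[CH2:7]1`?

The step drawn here, read from left to right, is a 1,3-dipolar cycloaddition of an azimine to an alkene.

N1-C7 and N2-C9 are the two bonds to be made, while N1-N3 drops to a single bond and C7-C9 drops to a single bond. The azimine `C/[N:1]=[N+:3](\C)[N-:2]C(C)=O` is an open chain of three nitrogen atoms, N2, N3 and N1. N2 carries the acetyl group and the formal negative charge. N3, the middle atom, carries a methyl group and the formal positive charge. N1 carries the other methyl group and is double-bonded to N3. The diene `C=CC[CH:9]=[CH2:7]` is a chain of five carbon atoms with a double bond at each end and a methylene group between them. Its reacting double bond is C7-C9: C7 is a methylene end, and C9 bears one hydrogen and the allyl group. The product `C=CC[C@H:9]1[CH2:7][N:1](C)[N:3](C)[N:2]1C(C)=O` contains a new saturated five-membered ring of N1, N2, N3, C7 and C9 and has no formal charges. In it, C9 is a stereocentre that bears N2, C7, the allyl group and one hydrogen.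

B3LYP-D3(BJ)/def2-SVP, gas phase, for energies, geometries and harmonic frequencies alike; in this class two molecules meet at the saddle point, and both barriers count from the separated molecules. Zero-point energy is what a molecule's vibrations keep at absolute zero; a barrier takes in its change from starting point to saddle point. This step has an electronic barrier of 4.4 kcal/mol; with zero-point energy it stands at 6.3 kcal/mol: a correction of +1.9 kcal/mol. Over 198 counted steps of the class: a median correction of +1.6 kcal/mol, +1.2 kcal/mol to +2.0 kcal/mol for four in five; this step's correction lies inside that range. Adding 1.6 kcal/mol to the electronic barrier of each of these steps gave the one with zero-point energy to within 0.4 kcal/mol in at least four cases in five: the margin to keep. For this step the sum is 6.0 kcal/mol, the computed barrier 6.3 kcal/mol: a gap of 0.3 kcal/mol, inside the margin. B3LYP-D3(BJ)/def2-SVP puts this step's electronic barrier too low: on the same geometries ωB97M-V/def2-TZVP gives 11.8 kcal/mol.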